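`C[S@:3](=O)[O:9][CH2:2][C:7]#[C:6]C1OCCO1`

The ring in which the bonds change has five atoms, S3, O9, C2, C7 and C6, and the reaction as drawn shows where each of them stands: `C[S@:3](=O)[O:9][CH2:2][C:7]#[C:6]C1OCCO1>>C[S@:3](=O)(=[O:9])[C:6](C1OCCO1)=[C:7]=[CH2:2]`. On the left, O9 links the sulfur S3 to the methylene carbon C2, and C2 is attached to C7, one end of a triple bond whose other end, C6, carries the cyclic acetal. On the right, S3 is bonded to C6 and holds O9 as a second doubly bonded oxygen, while C6, C7 and C2 form a chain of two double bonds. Reading the two sides against each other, C6-S3 forms and C2-O9 breaks. C7-C2 rises to a double bond. O9-S3 rises to a double bond as well. C6-C7 goes from triple to double. The step drawn here, read from left to right, is a [2,3] rearrangement of a propargyl sulfinate to an allenyl sulfone.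

Several things have to be known about the barrier of this step. How high is the saddle point? From where is the count made? How does the number move with the level of theory, and how with the medium?

An energy needs a convention: the level here is ωB97M-V/def2-TZVP//B3LYP-D3(BJ)/def2-SVP in the gas phase and the kind of energy electronic energy, save where another is named; a barrier is measured from the reactant at its lowest located minimum. The calculation puts the climb at a 20.9 kcal/mol barrier at ωB97M-V/def2-TZVP//B3LYP-D3(BJ)/def2-SVP in the gas phase, in electronic energy, above the reactant at its lowest located minimum.

Now the starting point. The minimum at the reactant end of the path is a starting point of its own, and the saddle point also carries a 20.6 kcal/mol barrier at ωB97M-V/def2-TZVP//B3LYP-D3(BJ)/def2-SVP in the gas phase, in electronic energy, above the minimum at the reactant end of the path.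

What, then, do other levels make of the very same structures? One set of structures, the saddle point and the minima on both sides as optimised at B3LYP-D3(BJ)/def2-SVP, gives a barrier in electronic energy above the reactant at its lowest located minimum in the gas phase of 28.2 kcal/mol at B3LYP-D3(BJ)/def2-SVP, 16.4 kcal/mol at PBE0-D3(BJ)/def2-TZVP, 28.6 kcal/mol at ωB97X-D/def2-SVP, 21.9 kcal/mol at ωB97X-D/def2-TZVP and 20.9 kcal/mol at ωB97M-V/def2-TZVP.

Each of these can be set against the level of the geometry itself, one at a time. To begin with, going from B3LYP-D3(BJ)/def2-SVP to ωB97X-D/def2-SVP//B3LYP-D3(BJ)/def2-SVP, in electronic energy in the gas phase, moves the barrier, counted from the reactant at its lowest located minimum, by 0.4 kcal/mol, which counts as about the same. Next, going from B3LYP-D3(BJ)/def2-SVP to ωB97X-D/def2-TZVP//B3LYP-D3(BJ)/def2-SVP, in electronic energy in the gas phase, lowers the barrier, counted from the reactant at its lowest located minimum, by 6.3 kcal/mol. Then, going from B3LYP-D3(BJ)/def2-SVP to PBE0-D3(BJ)/def2-TZVP//B3LYP-D3(BJ)/def2-SVP, in electronic energy in the gas phase, lowers the barrier, counted from the reactant at its lowest located minimum, by 11.8 kcal/mol.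

What does a surrounding medium do to the count? For the polar continuum pair, the barrier, counted from the reactant at its lowest located minimum, falls by 2.6 kcal/mol on the way from the gas phase into a conductor-like polarizable continuum model of acetonitrile, at B3LYP-D3(BJ)/def2-SVP, in electronic energy, and the barrier, counted from the reactant at its lowest located minimum, falls by 3.5 kcal/mol on the way from the gas phase into the SMD (solvation model based on density) continuum model of acetonitrile, at B3LYP-D3(BJ)/def2-SVP, in electronic energy. For the second solvent, the barrier, counted from the reactant at its lowest located minimum, falls by 1.4 kcal/mol on the way from the gas phase into a conductor-like polarizable continuum model of toluene, at B3LYP-D3(BJ)/def2-SVP, in electronic energy, and the barrier, counted from the reactant at its lowest located minimum, falls by 1.3 kcal/mol on the way from the gas phase into the SMD (solvation model based on density) continuum model of toluene, at B3LYP-D3(BJ)/def2-SVP, in electronic energy.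

Where does the step lead? The step has a -6.0 kcal/mol reaction energy at B3LYP-D3(BJ)/def2-SVP in the gas phase, in electronic energy, between the minima at the two ends of the path. It has a -16.3 kcal/mol reaction energy at ωB97M-V/def2-TZVP//B3LYP-D3(BJ)/def2-SVP in the gas phase, in electronic energy, between the minima at the two ends of the path.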